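The forecaster judged at first sight that the five-membered ring of the reactant would be the seat of the change. The reaction as drawn is `Cl[C:4]1=[C:10](c2ncco2)[O:7][C:3](=[O:9])[C:2]1=[O:8]>>[O+:9]#[C-:3].Cl[C:4]([C:10](c1ncco1)=[O:7])=[C:2]=[O:8]`. As drawn, from left to right, this step is a loss of carbon monoxide from a furan-2,3-dione to an alpha-oxoketene.

The drawing can be read atom by atom. The ring runs through O7, C3, C2, C4 and C10. C3 carries the carbonyl oxygen O9 and stands between O7 and C2. C2 carries the carbonyl oxygen O8, C4 carries the chlorine, and C10 carries the oxazole ring and is joined to C4 by the ring double bond. O7-C3 and C3-C2 break in the same step, and C3 leaves with O9 as carbon monoxide. The product side therefore holds two separate molecules. In the open product, O7-C10 rises to a double bond, C2-C4 rises to a double bond, and C4-C10 drops to a single bond, while in the carbon monoxide C3-O9 rises to a triple bond. C2 ends as the central carbon of the ketene, bonded to C4 and O8. C10 ends as a ketone carbon bearing the oxazole ring, and C4 keeps its chlorine.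

The forecaster reasoned that the cost of breaking two bonds to one carbon would be repaid only in part by the conjugation that forms in the open chain. The height of the barrier should come from that balance. The two breaking bonds should not stretch alike. The forecaster argued that the ketone at C2 would weaken C3-C2 in the reactant because two directly joined carbonyl groups should repel each other. The ester-type carbon-oxygen bond O7-C3 should resist stretching better. The forecaster concluded that C3-C2 should be clearly longer than O7-C3 at the transition state. The forecaster assumed that both bonds would be well stretched at that point but not yet severed, and it concluded that the transition state should sit midway along the path.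

The stretching of these two bonds is the natural place to begin with the optimised structures. The saddle point has a single imaginary frequency of 191i cm-1, and of the stretching of the two breaking bonds in the imaginary mode, C3-C2 makes up 66%. On the oxygen side of C3 the path shows an O7-C3 distance of 1.39 Å at the reactant end of the path and then an O7-C3 distance of 2.16 Å at the transition state. The forecast of 1.80 Å for O7-C3 came out 0.36 Å too short. On the carbon side of C3 it shows a C3-C2 distance of 1.56 Å at the reactant end of the path and then a C3-C2 distance of 2.16 Å at the transition state. The forecast of 2.00 Å for C3-C2 came out 0.16 Å too short.

As for energies, unless something else is named, an energy here is an electronic energy at M06-2X/def2-TZVP on geometries from B3LYP-D3(BJ)/def2-SVP in the gas phase, and a barrier is counted from the reactant at its lowest located minimum. For the whole step the calculation arrives at a reaction energy in electronic energy between the separate, relaxed molecules of the two sides at M06-2X/def2-TZVP//B3LYP-D3(BJ)/def2-SVP in the gas phase that comes to 19.1 kcal/mol. Reaching the saddle point takes a 33.6 kcal/mol barrier in electronic energy above the reactant at its lowest located minimum at M06-2X/def2-TZVP//B3LYP-D3(BJ)/def2-SVP in the gas phase. The blind forecast of 32.0 kcal/mol for the barrier in electronic energy above the reactant at its lowest located minimum at M06-2X/def2-TZVP//B3LYP-D3(BJ)/def2-SVP in the gas phase came out 1.6 kcal/mol too low, which counts as a hit.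

The bonding at the saddle point comes next. Charges are IAO charges and bond orders are Wiberg bond orders in the IAO basis, at B3LYP-D3(BJ)/def2-SVP. The bond order of C3-C2 at the transition state, 0.29, is larger than that of O7-C3, 0.19. The chain of the opening ring has O7-C10 with a bond order of 1.60 at the transition state, C2-C4 with a bond order of 1.42 and C4-C10 with a bond order of 1.16. The carbon monoxide unit has C3-O9 with a bond order of 2.43, and the ketene end has C2-O8 with a bond order of 2.00. The charges on the three atoms of the breaking bonds complete the account. C3 carries 0.47 e on C3 at the reactant end of the path and then 0.26 e on C3 at the transition state. O7 carries -0.30 e on O7 at the reactant end of the path and then -0.41 e on O7 at the transition state. C2 carries 0.29 e on C2 at the reactant end of the path and then 0.43 e on C2 at the transition state.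

What remains is the course of the path and the place of the saddle point on it. Along the path the bonds change in one stage. Along the path O7-C3 changes before C3-C2, and at the transition state, C3-C2 is less advanced than O7-C3. In terms of progress, O7-C3 stands at 82% of its change in bond order at the transition state, and C3-C2 stands at 67% of its change in bond order. The two breaking bonds have made 74% of their change in bond order on average. The blind forecast that the transition state would be central does not hold: the transition state is late.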